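Let me read the drawing. `CC[C:5]#[N+:7][CH2-:1].CC(C)[C:4]#[CH:8]>>CC[C:5]1=[N:7][CH2:1][CH:8]=[C:4]1C(C)C` is the isopropyl member. Its partners are `[CH2-:1][N+:7]#[C:5]CC` and the alkyne `[CH:8]#[C:4]C(C)C`. The other member swaps that alkyne for `[CH:8]#[C:4]c1cccs1`, and its product is `CC[C:5]1=[N:7][CH2:1][CH:8]=[C:4]1c1cccs1`. C1 has two hydrogens and a formal negative charge, and it is bonded to N7. N7 carries the formal positive charge. C5 carries an ethyl group in both members. C8 is the terminal alkyne carbon, with one hydrogen. C4 carries the group that changes: isopropyl in one member, 2-thienyl in the other. Two bonds form, C5-C4 and C1-C8. So the change sits right on an atom that gains a bond. The new ring has five atoms.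

The forecaster pictured the dipole as a donor into the empty orbital of the alkyne. It expected the 2-thienyl ring to lower that orbital through conjugation. It also expected that ring to ease the charge building on C4. It expected the isopropyl group to raise that orbital slightly and to offer no conjugation. It thought that the same group would get in the way of the bond forming at C4. The forecaster concluded that the 2-thienyl member would have the lower barrier, and it guessed a size for the gap.

The level is ωB97M-V/def2-TZVP//B3LYP-D3(BJ)/def2-SVP in the gas phase, the energies are given in electronic energy and a barrier is counted from the separated molecules, unless something else is named. The blind forecast that the 2-thienyl member would have the lower barrier holds: the barrier in electronic energy above the separated molecules at ωB97M-V/def2-TZVP//B3LYP-D3(BJ)/def2-SVP in the gas phase for the 2-thienyl member, 7.0 kcal/mol, is lower than that for the isopropyl member, 8.2 kcal/mol. On the size of the gap, the blind forecast of 3.5 kcal/mol for the gap by which the 2-thienyl member would lie below the other, both barriers taken in electronic energy above the separated molecules at ωB97M-V/def2-TZVP//B3LYP-D3(BJ)/def2-SVP in the gas phase, came out 2.3 kcal/mol too large. Going from the isopropyl group to the 2-thienyl ring on C4, the barrier in electronic energy above the separated molecules at ωB97M-V/def2-TZVP//B3LYP-D3(BJ)/def2-SVP in the gas phase of the 2-thienyl member lies 1.2 kcal/mol below that of the isopropyl member.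

Now I look at each transition state, one bond at a time. The changed group stands on C4. I take C5-C4 now. C5-C4 at the transition state of the 2-thienyl member, 2.50 Å, is longer than that bond at the transition state of the isopropyl member, 2.46 Å. Next comes the bond at the terminal carbon, C1-C8. I also want to know how far the bonds have come, and the bond orders are of Wiberg's kind, in the IAO basis, at B3LYP-D3(BJ)/def2-SVP. The isopropyl saddle point has 2.46 Å for C5-C4 and 2.49 Å for C1-C8 at the transition state of the isopropyl member. At the transition state of the isopropyl member, C1-C8 and C5-C4 are about equally far along. I read the 2-thienyl member the same way. C5-C4 at the transition state of the 2-thienyl member, 2.50 Å, and C1-C8, 2.47 Å, are about the same. Setting the two members side by side, the two members are about the same in the C1-C8 distance, the share of its change in bond order that C5-C4 has made and the share of its change in bond order that C1-C8 has made, all at the transition state.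

Where on the path do these saddle points sit? The transition state is early in both members.

Where does the step end? As drawn, the product has a double bond between C4 and C8 and another between C5 and N7. The reaction energy in electronic energy between the separate, relaxed molecules of the two sides at ωB97M-V/def2-TZVP//B3LYP-D3(BJ)/def2-SVP in the gas phase for the isopropyl member, -95.9 kcal/mol, and that for the 2-thienyl member, -96.8 kcal/mol, are about the same.

I close on the barriers once again. The barrier in electronic energy above the separated molecules at B3LYP-D3(BJ)/def2-SVP in the gas phase for the 2-thienyl member, 3.9 kcal/mol, is lower than that for the isopropyl member, 5.8 kcal/mol.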